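`CC(=O)/[CH:5]=[N+:4](/C)[O-:9].O=[N+]([O-])[CH:2]=[CH2:3]`

Which bonds does this step make and change, and what stands at its reacting atoms?

An acetyl group and a hydrogen sit on C5 of `CC(=O)/[CH:5]=[N+:4](/C)[O-:9]`, and a methyl group sits on N4. A nitro group and a hydrogen sit on C2 of `O=[N+]([O-])[CH:2]=[CH2:3]`, and C3, the other alkene carbon, is a methylene end. The product is `CC(=O)[C@@H:5]1[N:4](C)[O:9][CH2:3][C@@H:2]1[N+](=O)[O-]`.

The step drawn here, read from left to right, is a 1,3-dipolar cycloaddition of a nitrone to an alkene.

The left side holds two molecules. One is the nitrone, with a double bond C5-N4, a positive formal charge on N4 and a negative formal charge on O9. The other is the alkene, with a double bond C2-C3. The right side holds one molecule, built on a ring of five atoms in the order C5, N4, O9, C3, C2. Two bonds form: C5-C2 and O9-C3. C5-N4 drops to a single bond, and C2-C3 drops to a single bond. N4 and O9 carry no formal charge in the ring. The acetyl group and the nitro group stand on neighbouring ring atoms, C5 and C2, and each of these two carbons is a stereocentre as drawn.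

Each reaction energy is taken between the separate, relaxed molecules of the two sides; the energies are electronic, in the gas phase; both levels are run on one set of geometries, from B3LYP-D3(BJ)/def2-SVP.

This step's reaction energy is -24.7 kcal/mol at B3LYP-D3(BJ)/def2-SVP and -30.3 kcal/mol at ωB97M-V/def2-TZVP: a shift of -5.6 kcal/mol.

Over 482 counted steps of this class, the shift has a median of -3.8 kcal/mol, eight of ten from -6.0 kcal/mol to -2.4 kcal/mol; this step, one of those counted, lies inside that span.

For a further step of this class, the estimate of the reaction energy at ωB97M-V/def2-TZVP is the value at B3LYP-D3(BJ)/def2-SVP less 3.8 kcal/mol, allowing 2.2 kcal/mol, that span's farthest reach from its median; what the margin covers is the shift's spread among the counted steps, not the error of either level.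

Worked on this step, -24.7 kcal/mol less 3.8 kcal/mol makes -28.5 kcal/mol; the value computed at ωB97M-V/def2-TZVP is -30.3 kcal/mol; the two values lie 1.8 kcal/mol apart, inside the margin.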